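Which bonds have to be made, which broken, and between which atoms, in `CC(=O)[C:3]#[N+:1][O-:6].OC[C:7]#[CH:9]>>CC(=O)[c:3]1[n:1][o:6][cH:9][c:7]1CO`?

As drawn, from left to right, this step is a 1,3-dipolar cycloaddition of a nitrile oxide to an alkyne.

Two bonds form, C3-C7 and O6-C9, and no bond breaks outright. C3-N1 and C7-C9 are triple bonds on the left, and in a drawing of the product with alternating ring bonds each drops to a double bond.

What are the two molecules on the left? One is a nitrile oxide, a linear run of C3, N1 and O6, with a formal positive charge on N1 and a formal negative charge on O6. The other is a terminal alkyne, with C7 and C9 as its two triply bonded carbons.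

What sits at the atoms that take part? C3 carries an acetyl group, C7 a hydroxymethyl group and C9 a single hydrogen. N1 and O6 carry no substituent.

What stands on the right? One neutral molecule, built on a five-membered ring of C3, N1, O6, C9 and C7. The new bond C3-C7 places the acetyl and hydroxymethyl groups on neighbouring ring carbons, and the new bond O6-C9 places the ring oxygen next to the hydrogen-bearing carbon.

All energies are electronic energies in the gas phase; each reaction energy is taken between the separate, relaxed molecules of the two sides; both levels are run on one set of geometries, from B3LYP-D3(BJ)/def2-SVP.

For this step the calculation gives a reaction energy of -89.3 kcal/mol at B3LYP-D3(BJ)/def2-SVP and of -81.7 kcal/mol at B3LYP-D3(BJ)/def2-TZVP; the shift is +7.6 kcal/mol.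

Over 231 counted steps of this class, shifts run from +5.4 kcal/mol to +7.7 kcal/mol in eight cases of ten, with a median of +6.5 kcal/mol; this step is among those counted and lies inside that span.

On a further step of the class, the reaction energy at B3LYP-D3(BJ)/def2-TZVP is estimated as the one at B3LYP-D3(BJ)/def2-SVP plus 6.5 kcal/mol; the margin is 1.2 kcal/mol (how far the span above reaches from its median); such a margin covers the move from one level to the other and says nothing of the error left at the second.

On this step: -89.3 kcal/mol plus 6.5 kcal/mol gives -82.8 kcal/mol; the value computed at B3LYP-D3(BJ)/def2-TZVP is -81.7 kcal/mol; 1.1 kcal/mol apart, inside the margin.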